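`C[Si](C)(C)[C:1](=[CH2:4])[CH2:5][O:9][C:6](C)=[S:2]`

S2-C4 has to be made and O9-C5 has to be broken in `C[Si](C)(C)[C:1](=[CH2:4])[CH2:5][O:9][C:6](C)=[S:2]>>C[Si](C)(C)[C:1]([CH2:4][S:2][C:6](C)=[O:9])=[CH2:5]`. The step drawn here, read from left to right, is a concerted [3,3] rearrangement of an O-allylic thiono compound to the S-allylic thiolo compound.

What does the reactant carry at these atoms? It is `[CH2:4]=[C:1]([CH2:5][O:9][C:6](C)=[S:2])[Si](C)(C)C`, an alkene whose inner carbon C1 bears a trimethylsilyl group. C1 is double-bonded to the methylene end C4 and single-bonded to the methylene carbon C5. C5 bears O9, and O9 is joined to C6. C6 bears a methyl group and is double-bonded to the sulfur S2.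

What is new in the product, `[CH2:5]=[C:1]([CH2:4][S:2][C:6](C)=[O:9])[Si](C)(C)C`? C1-C4 drops to a single bond and C5-C1 rises to a double bond. C5 is now the methylene end of the alkene, and C4 is a methylene carbon bearing S2. S2-C6 drops to a single bond and C6-O9 rises to a double bond. C6 is now a carbonyl carbon, joined to S2 and to its methyl group.

Counted from the reactant at its lowest located minimum: electronic energies, gas phase, geometries from B3LYP-D3(BJ)/def2-SVP throughout. Between M06-2X/def2-TZVP and ωB97M-V/def2-TZVP this step's barrier moves by -1.3 kcal/mol: from 34.2 kcal/mol to 32.9 kcal/mol. In its class, 201 steps computed alike, the same change comes to -1.1 kcal/mol in the median and to between -1.5 kcal/mol and -0.6 kcal/mol in eight of ten: this step lies inside that span. What carries over to a next step computed alike is the barrier at M06-2X/def2-TZVP plus the class's median, with an allowance of 0.5 kcal/mol, as an estimate of the barrier at ωB97M-V/def2-TZVP: it held in eight of ten or more of these steps. Two distances for this step: 1.3 kcal/mol between its barriers at M06-2X/def2-TZVP and at ωB97M-V/def2-TZVP as they stand, 0.2 kcal/mol once the median is added (33.1 kcal/mol): the latter is within the allowance. This step belongs to the 201 steps counted.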